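Which bonds have to be made and broken in `CN1[CH2:6][CH:4]=[C:1](c2cccnc2)[CH2:8]1>>Cn1[cH:6][cH:4][c:1](-c2cccnc2)[cH:8]1.[H][H]`? You have to make one, H6-H8, and break two, H6-C6 and C8-H8.

The step drawn here, read from left to right, is a loss of dihydrogen from a five-membered ring (a 1,4-elimination across the ring).

What is the reactant, then? You are looking at `CN1[CH2:6][CH:4]=[C:1](c2cccnc2)[CH2:8]1`, a five-membered ring of four carbons and one nitrogen, and that nitrogen carries a methyl group. Where do the two departing hydrogens sit? H6 sits on C6 and H8 on C8, and each of these carbons is a methylene group bonded to the ring nitrogen. Between them lies the double bond C4-C1: C4 bears one hydrogen, and C1 bears a pyridine ring, attached through one of its carbons.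

What do you find new in `Cn1[cH:6][cH:4][c:1](-c2cccnc2)[cH:8]1`? It has a pyrrole ring, in which C6-C4 rises to a double bond, C1-C8 rises to a double bond, and C4-C1 drops to a single bond. C6 and C8 now bear one hydrogen each, and H6 and H8 leave as the molecule `[H][H]`.

Counted from the reactant at its lowest located minimum: electronic energies, gas phase, geometries from B3LYP-D3(BJ)/def2-SVP throughout.

48.9 kcal/mol at M06-2X/def2-TZVP, 47.9 kcal/mol at ωB97M-V/def2-TZVP: this step's barrier moves by -1.0 kcal/mol between the two.

Of its class 266 steps are computed alike: for them that move has a median of -1.1 kcal/mol, and eight of ten lie between -1.7 kcal/mol and -0.9 kcal/mol: this step lies inside that span.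

The ωB97M-V/def2-TZVP barrier of a next step computed alike is estimated from its M06-2X/def2-TZVP barrier by adding the class's median, and 0.6 kcal/mol is the allowance: eight of ten or more of the counted steps lay inside.

This step's own barriers, 48.9 kcal/mol at M06-2X/def2-TZVP and 47.9 kcal/mol at ωB97M-V/def2-TZVP, differ by 1.0 kcal/mol; adding the median gives 47.8 kcal/mol and leaves 0.1 kcal/mol: within the allowance.

This step is one of the 266 steps counted.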